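`C[C:5]#[N+:8][CH2-:6].C[C:1](Oc1ccccc1)=[CH2:7]>>C[C:5]1=[N:8][CH2:6][C@:1](C)(Oc2ccccc2)[CH2:7]1`

`C[C:5]#[N+:8][CH2-:6].C[C:1](CC#N)=[CH2:7]>>C[C:5]1=[N:8][CH2:6][C@@:1](C)(CC#N)[CH2:7]1`

Each of the two reactions drawn here, read from left to right, is a 1,3-dipolar cycloaddition of a nitrile ylide to an alkene.

The phenoxy member and the cyanomethyl member share one nitrile ylide. It is drawn with a methyl group on C5, a triple bond from C5 to the positively charged nitrogen N8, and a negatively charged methylene end, C6, on N8. Each alkene has a methylene end, C7, and an inner carbon, C1, that carries a methyl group. The same two bonds are made in each reaction: C5-C7 forms, and C6-C1 forms. The C7-C1 double bond drops to a single bond, and no bond breaks as drawn. The one group that is changed sits on C1, an atom that gains a bond. In the phenoxy member, an oxygen joins C1 to a benzene ring; in the cyanomethyl member, a methylene carbon joins C1 to a cyano group. Each product is a five-membered ring of four carbons and one nitrogen. In this ring, C5 keeps its methyl group and is doubly bonded to N8, while C1 is a fully substituted carbon that holds its methyl group and the changed group.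

One set of geometries, from B3LYP-D3(BJ)/def2-SVP, serves both levels; the two barriers have the same kind of zero: the separated molecules; which barrier is the lower is said only for gaps over 1.0 kcal/mol; every barrier below is an electronic energy in the gas phase.

At B3LYP-D3(BJ)/def2-SVP the barrier is 7.3 kcal/mol for the phenoxy member and 3.2 kcal/mol for the cyanomethyl member, a gap of 4.1 kcal/mol with the cyanomethyl member as the lower.

For the phenoxy member the barrier at B3LYP-D3(BJ)/def2-TZVP is 9.9 kcal/mol, for the cyanomethyl member it is 5.3 kcal/mol; the cyanomethyl member's is the lower by 4.6 kcal/mol.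

The change from B3LYP-D3(BJ)/def2-SVP to B3LYP-D3(BJ)/def2-TZVP moves the phenoxy member's barrier by +2.6 kcal/mol and the cyanomethyl member's by +2.1 kcal/mol; taken as the cyanomethyl member's barrier less the phenoxy member's, the gap is -4.1 kcal/mol at B3LYP-D3(BJ)/def2-SVP and -4.6 kcal/mol at B3LYP-D3(BJ)/def2-TZVP, a move of 0.5 kcal/mol.

Across 84 counted pairs of 96 reactions in this class, the sizes of the moves have these medians: 1.8 kcal/mol for a barrier, 0.2 kcal/mol for a gap; for eight of ten gaps the move is 0.6 kcal/mol or less; the order that is called at B3LYP-D3(BJ)/def2-SVP, in 57 pairs, stands at B3LYP-D3(BJ)/def2-TZVP in 55, is turned round in none and is too close to call in 2; this pair is one of those counted.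

When a further pair of the class is taken up, take the gap at B3LYP-D3(BJ)/def2-SVP as the estimate of the gap at B3LYP-D3(BJ)/def2-TZVP, usually to within 0.6 kcal/mol; a barrier by itself moves by 1.8 kcal/mol in the median, at least twice as far as a gap (0.2 kcal/mol); none of these numbers says how accurate either level is.

This pair's own move of the gap, 0.5 kcal/mol, lies within the 0.6 kcal/mol that covers eight cases of ten; the cyanomethyl member has the lower barrier at B3LYP-D3(BJ)/def2-SVP and at B3LYP-D3(BJ)/def2-TZVP alike: the order holds.

How often such an estimate holds was counted on some computed cases of the class; for further cases it may hold less often.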